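I start with the drawing. The anion `CC(C)[O-:3]` carries its formal negative charge on O3, and O3 sits on a carbon that bears two methyl groups. The bromide `C=C[CH2:4][Br:8]` has C4 as a methylene carbon. On one side of it stands Br8, on the other a vinyl group. The products are the ether `C=C[CH2:4][O:3]C(C)C` and `[Br-:8]`. Two bonds change: O3-C4 forms and C4-Br8 breaks. I write the step down as `CC(C)[O-:3].C=C[CH2:4][Br:8]>>C=C[CH2:4][O:3]C(C)C.[Br-:8]`.

What would one expect from that alone? The forecaster pictured O3 approaching C4 opposite to Br8. It reasoned that bromide should leave easily. It thought the neighbouring double bond would stabilise the transition state. The forecaster assumed that a primary carbon would offer an open site, and it thought the branched alkoxide would add some cost. The forecaster argued that the continuum would stabilise the localised anion more than the transition state with its spread charge, so it expected a barrier that stays clear of zero. For the reaction energy, the forecaster reasoned that a strong carbon-oxygen bond would replace a weak carbon-bromine bond. It thought the charge would end on a well-solvated bromide, so it expected energy to be released.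

Now I need an energy, and a convention comes with it: what follows is electronic energy at ωB97M-V/def2-TZVP on geometries from B3LYP-D3(BJ)/ma-def2-SVP (with p functions on hydrogen) in a conductor-like polarizable continuum model of acetonitrile wherever nothing else is named, with each barrier counted from the separated molecules; the geometries were optimised in that medium too. For the saddle point I commit to a barrier in electronic energy above the separated molecules at ωB97M-V/def2-TZVP//B3LYP-D3(BJ)/ma-def2-SVP (with p functions on hydrogen) in a conductor-like polarizable continuum model of acetonitrile that comes to 1.7 kcal/mol. The blind forecast of 14.0 kcal/mol for the barrier in electronic energy above the separated molecules at ωB97M-V/def2-TZVP//B3LYP-D3(BJ)/ma-def2-SVP (with p functions on hydrogen) in a conductor-like polarizable continuum model of acetonitrile lies 12.3 kcal/mol over the calculated value. Across the two sides the calculation finds a reaction energy of -54.3 kcal/mol in electronic energy between the separate, relaxed molecules of the two sides at ωB97M-V/def2-TZVP//B3LYP-D3(BJ)/ma-def2-SVP (with p functions on hydrogen) in a conductor-like polarizable continuum model of acetonitrile. On that energy, the blind forecast of -28.0 kcal/mol for the reaction energy in electronic energy between the separate, relaxed molecules of the two sides at ωB97M-V/def2-TZVP//B3LYP-D3(BJ)/ma-def2-SVP (with p functions on hydrogen) in a conductor-like polarizable continuum model of acetonitrile lies 26.3 kcal/mol over the calculated value.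

One saddle point, several numbers. With other levels, keeping the structures of the saddle point and of the minima on both sides as B3LYP-D3(BJ)/ma-def2-SVP (with p functions on hydrogen) gave them, the barrier in electronic energy above the separated molecules in a conductor-like polarizable continuum model of acetonitrile is -0.2 kcal/mol at B3LYP-D3(BJ)/ma-def2-SVP (with p functions on hydrogen), 1.7 kcal/mol at M06-2X/def2-TZVP, -0.1 kcal/mol at PBE0-D3(BJ)/def2-TZVP and 1.7 kcal/mol at ωB97M-V/def2-TZVP. The medium comes next. For dichloromethane, going from the gas phase to a conductor-like polarizable continuum model of dichloromethane at B3LYP-D3(BJ)/ma-def2-SVP (with p functions on hydrogen), both on the geometries optimised in a conductor-like polarizable continuum model of acetonitrile, in electronic energy, raises the barrier, counted from the separated molecules, by 17.7 kcal/mol. For acetonitrile, going from the gas phase to a conductor-like polarizable continuum model of acetonitrile at B3LYP-D3(BJ)/ma-def2-SVP (with p functions on hydrogen), both on the geometries optimised in a conductor-like polarizable continuum model of acetonitrile, in electronic energy, raises the barrier, counted from the separated molecules, by 19.5 kcal/mol. For water, going from the gas phase to a conductor-like polarizable continuum model of water at B3LYP-D3(BJ)/ma-def2-SVP (with p functions on hydrogen), both on the geometries optimised in a conductor-like polarizable continuum model of acetonitrile, in electronic energy, raises the barrier, counted from the separated molecules, by 19.8 kcal/mol.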